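What comes to mind on first seeing `CC(=O)/[CH:4]=[CH:1]/[CH:7]=[CH2:9].C/[N:5]=[CH:2]/c1ccoc1>>CC(=O)[C@@H:4]1[CH:1]=[CH:7][CH2:9][C@H:2](c2ccoc2)[N:5]1C`? The forecaster thought of a ring closing in one movement, and it reasoned that the closure would be uneven. As drawn, from left to right, this step is a hetero-Diels-Alder reaction of a diene with a heterodienophile. Partner A is `[CH2:9]=[CH:7]/[CH:1]=[CH:4]/C(C)=O`, which bears C1, C4, C7 and C9, and partner B is `C/[N:5]=[CH:2]/c1ccoc1`, which bears C2 and N5.

Before that thought goes any further, what can be read off the drawing? The acetyl group stands on C4, and C9 is the unsubstituted end of the diene. C2 carries the furan ring, and N5 carries a methyl group. C9-C2 and C4-N5 form, no bond breaks, and a ring of six atoms closes. C7-C1 rises to a double bond, while C9-C7, C1-C4 and C2-N5 each drop to a single bond.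

The drawing leaves the real questions open. How far has each new bond come at the saddle point, and how high does that point stand? The forecaster reasoned that C2 would be the electrophilic end of partner B. It mistook C9, which the acetyl group in fact makes the electrophilic end of the diene, for the end most free to push electron density out, and so reasoned that C9-C2 should be the more advanced bond. On that mistaken view, the acetyl group on C4 should drain density from that terminus. C4-N5 should therefore lag well behind, in an arrangement expected to be asynchronous but concerted.

How high should the barrier be? The forecaster judged that neither partner was strongly activated toward the other. It reasoned that the frontier orbitals would be poorly matched. The imine should also give up conjugation with the furan ring as C2 pyramidalized. The forecaster assumed that no acid would be present to activate the nitrogen.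

And what sort of transition state should this be? The forecaster reasoned that the forming bonds would be long and the diene only partly flattened, while one bond would be fairly well developed. It concluded that the transition state should be central overall.

Now the calculation. Is there a saddle point at all? The search ends at one with a single imaginary frequency of 525i cm-1. Start with the new bond at C9. The optimised structure has C9-C2 measuring 2.14 Å at the transition state. The forecast of 2.15 Å for C9-C2 came out 0.01 Å too long, which counts as a hit. Now the new bond at C4. The same structure has C4-N5 measuring 2.01 Å; the forecast of 2.45 Å for C4-N5 came out 0.44 Å too long. Where do these two bonds end up? The path closes with C9-C2 measuring 1.54 Å at the product end of the path and C4-N5 measuring 1.47 Å.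

Distances leave one thing open, the amount of bond present. Here, by bond order is meant the Wiberg bond order in the IAO basis, by charge the IAO charge, at B3LYP-D3(BJ)/def2-SVP. The saddle point has a bond order of 0.43 for C9-C2 at the transition state and a bond order of 0.47 for C4-N5. What of the bonds that must shift? Within partner A the same point has a bond order of 1.48 for C7-C1, a bond order of 1.40 for C9-C7 and a bond order of 1.34 for C1-C4. Within partner B it has a bond order of 1.40 for C2-N5.

How far along is the ring closure, then? C9-C2 has covered 44% of the way to its product bond order, and C4-N5 has covered 48% of the way to its product bond order. The two forming bonds have made 46% of their change in bond order on average, with a synchronicity of 0.95 at the transition state. What does the motion across the saddle point involve? Of the stretching of the two forming bonds in the imaginary mode, C9-C2 makes up 55%. Does either new bond run ahead of the other? At the transition state, C4-N5 and C9-C2 are about equally far along. The forecast that C4-N5 would lag well behind does not hold. Along the path C4-N5 and C9-C2 change together, and the path has a single stage. The blind forecast that the transition state would be central holds: this is a central transition state.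

That leaves the question of height. For the energies that answer it, unless the sentence names something else, read every energy as electronic energy with zero-point energy at ωB97M-V/def2-TZVP on geometries from B3LYP-D3(BJ)/def2-SVP in the gas phase and every barrier as measured from the separated molecules. Take the two ends of the step to begin with: the calculation has a -25.5 kcal/mol reaction energy at ωB97M-V/def2-TZVP//B3LYP-D3(BJ)/def2-SVP in the gas phase, in electronic energy with zero-point energy, between the separate, relaxed molecules of the two sides. What then stands between those ends? Level after level on the same structures (the saddle point and the minima on both sides, from B3LYP-D3(BJ)/def2-SVP), the barrier in electronic energy with zero-point energy above the separated molecules in the gas phase reads 22.1 kcal/mol at B3LYP-D3(BJ)/def2-SVP, 27.1 kcal/mol at B3LYP-D3(BJ)/def2-TZVP, 24.4 kcal/mol at M06-2X/6-311+G(d,p), 23.4 kcal/mol at M06-2X/6-31G(d) and 27.1 kcal/mol at ωB97M-V/def2-TZVP. The blind forecast of 28.0 kcal/mol for the barrier in electronic energy with zero-point energy above the separated molecules at ωB97M-V/def2-TZVP//B3LYP-D3(BJ)/def2-SVP in the gas phase came out 0.9 kcal/mol too high, which counts as a hit.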